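What came first to the forecaster's mind on seeing `C[C:6](=[CH2:4])[O:3][CH2:2][C:5]#[C:1]c1ccoc1>>C[C:6]([CH2:4][C:1](c1ccoc1)=[C:5]=[CH2:2])=[O:3]`? The forecaster pictured a cyclic array of six atoms running from C4 through C6, O3, C2 and C5 to C1.

What do the drawn structures themselves say? On the left, C4 is a methylene end with a double bond to C6, C6 bears a methyl group, and O3 links C6 to C2. C2 is joined to C5, C5 is triply bonded to C1, and C1 bears a furyl ring. On the way to the right, O3-C2 breaks and the new bond C4-C1 forms. In the drawn product C6-O3 is a double bond, C4-C6 is a single bond, and C2-C5 and C5-C1 are the neighbouring double bonds of the allene.

The step drawn here, read from left to right, is a propargyl Claisen-type [3,3]-sigmatropic rearrangement to an allene.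

What height should the climb have? The forecaster thought that the methyl group on C6 would make the enol ether more electron-rich and lower the barrier a little. It argued that the furyl ring on C1 should matter more, since it would conjugate with the developing centre at C1. The forecaster expected a barrier reduced on these two counts.

What should the transition state look like? The forecaster expected C4-C1 to be long at that point, with the alkyne only beginning to bend. It expected O3-C2 to be clearly stretched as well. The forecaster reasoned that bond breaking and bond forming would both be partial and roughly balanced, and it judged the transition state central.

Does the calculation find one event or several? Along the path the bonds change in one stage. The saddle point between the two ends has a single imaginary frequency of 531i cm-1. C4-C1 makes up 41% of the stretching of the two forming and breaking bonds in the imaginary mode, and O3-C2 makes up 59% of the stretching of the two forming and breaking bonds in the imaginary mode.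

How high is the climb, then? Unless something else is named, barriers are counted from the reactant at its lowest located minimum and given in electronic energy with zero-point energy, in the gas phase, at ωB97M-V/def2-TZVP//B3LYP-D3(BJ)/def2-SVP. The overall step comes with a -24.6 kcal/mol reaction energy in electronic energy with zero-point energy between the reactant and the product, each at its lowest located minimum at ωB97M-V/def2-TZVP//B3LYP-D3(BJ)/def2-SVP in the gas phase. The calculation gives a barrier that comes to 31.0 kcal/mol in electronic energy with zero-point energy above the reactant at its lowest located minimum at ωB97M-V/def2-TZVP//B3LYP-D3(BJ)/def2-SVP in the gas phase. The blind forecast of 28.0 kcal/mol for the barrier in electronic energy with zero-point energy above the reactant at its lowest located minimum at ωB97M-V/def2-TZVP//B3LYP-D3(BJ)/def2-SVP in the gas phase was 3.0 kcal/mol too low.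

How long is the new carbon-carbon bond at the top of that climb? The path shows C4-C1 measuring 1.52 Å at the product end of the path and C4-C1 measuring 2.16 Å at the transition state. The forecast of 2.25 Å for C4-C1 was 0.09 Å too long, which counts as a hit.

And the carbon-oxygen bond that breaks? The optimised structures show O3-C2 measuring 1.42 Å at the reactant end of the path and O3-C2 measuring 1.76 Å at the transition state. The forecast of 1.95 Å for O3-C2 was 0.19 Å too long.

How is charge spread on the way to the saddle point? The bond orders are of Wiberg's kind, in the IAO basis and the charges are IAO charges, at B3LYP-D3(BJ)/def2-SVP. The calculation assigns the oxygen a charge of -0.34 e on O3 at the reactant end of the path and a charge of -0.40 e on O3 at the transition state. Its carbon partner in the breaking bond shows a charge of -0.05 e on C2 at the reactant end of the path and a charge of -0.11 e on C2 at the transition state. The methylene carbon of the vinyl end has a charge of -0.36 e on C4 at the reactant end of the path and a charge of -0.32 e on C4 at the transition state. The alkyne carbon that bears the furyl ring has a charge of -0.04 e on C1 at the reactant end of the path and a charge of -0.01 e on C1 at the transition state.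

How far have the bonds come at the saddle point? The two reacting bonds show a C4-C1 bond order of 0.36 and an O3-C2 bond order of 0.55. Two of the other bonds of the array show a C6-O3 bond order of 1.32 and a C2-C5 bond order of 1.36. The remaining two show a C4-C6 bond order of 1.47 and a C5-C1 bond order of 2.28. C4-C1 stands at 37% of its change in bond order, and O3-C2 stands at 42% of its change in bond order. The two forming and breaking bonds have made 40% of their change in bond order on average. The blind forecast that the transition state would be central does not hold: this is an early transition state.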